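`CN(C)c1cc[c:4]([N+:3]#[C-:6])cc1`

C4-C6 has to form and C4-N3 has to break in `CN(C)c1cc[c:4]([N+:3]#[C-:6])cc1>>CN(C)c1cc[c:4]([C:6]#[N:3])cc1`. The step drawn here, read from left to right, is a rearrangement of an isocyanide to a nitrile.

What does the reactant consist of? It holds a benzene ring of six carbon atoms. C4 is one of these ring carbons, and N3 stands on it. N3 has two neighbours, C4 and C6, while C6 has N3 as its one neighbour and ends the chain as a terminal carbon.

How are the reacting atoms drawn? N3 and C6 are joined by a triple bond. N3 bears a formal positive charge and C6 a formal negative charge, and the molecule as a whole is neutral.

What else does the ring carry? A dimethylamino group stands para to C4: a nitrogen atom with two methyl groups, bonded to the ring through that nitrogen. The four remaining ring carbons each bear one hydrogen atom. No bond of this group and no bond of the ring stands among the bonds that change.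

What happens to the triple bond? It is drawn on both sides of the arrow, and N3 and C6 stay joined by it. The change lies in which of the two atoms is attached to the ring.

What is new in the product? C4 now bears C6 in place of N3, N3 is the terminal atom, and neither atom carries a formal charge.

Barriers from the reactant at its lowest located minimum, in electronic energy, in the gas phase, on geometries optimised at B3LYP-D3(BJ)/def2-SVP. From B3LYP-D3(BJ)/def2-SVP to B3LYP-D3(BJ)/def2-TZVP this step's barrier goes from 41.1 kcal/mol to 38.2 kcal/mol: by -2.9 kcal/mol. In its class, 192 steps computed alike, the same change comes to -2.8 kcal/mol in the median and to between -3.4 kcal/mol and -2.5 kcal/mol in eight of ten: this step lies inside that span. In eight of ten or more of these steps the class's median, added to the barrier at B3LYP-D3(BJ)/def2-SVP, gave the barrier at B3LYP-D3(BJ)/def2-TZVP to within 0.6 kcal/mol: on a next step of the class computed alike allow for that much. This step's own sum, 38.3 kcal/mol, misses its barrier at B3LYP-D3(BJ)/def2-TZVP by 0.1 kcal/mol: within the allowance.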